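`FC(F)(F)[C:3]([O:5][C@@H:2](c1cccnc1)[CH:7]=[CH2:4])=[NH:1]`

At the saddle point of this step the reacting atoms form a ring of six atoms, N1, C3, O5, C2, C7 and C4, in a chair, and the step is drawn as `FC(F)(F)[C:3]([O:5][C@@H:2](c1cccnc1)[CH:7]=[CH2:4])=[NH:1]>>FC(F)(F)[C:3](=[O:5])[NH:1][CH2:4]/[CH:7]=[CH:2]/c1cccnc1`. As drawn, from left to right, this step is a [3,3]-sigmatropic rearrangement of an allylic imidate to an amide (the Overman type). Start from the reactant as drawn. O5 links C3 to C2. C3 carries the trifluoromethyl group and a double bond to N1, while C2 carries the pyridine ring and the alkene carbons C7 and C4. In the product, N1-C4 is a new bond and O5-C2 is lost. In the same step C3-O5 rises to a double bond and N1-C3 drops to a single bond. C2-C7 rises to a double bond and C7-C4 drops to a single bond.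

The saddle point and the minima on both sides were optimised at B3LYP-D3(BJ)/def2-SVP in gas phase, and every other level in this discussion is a single point on those geometries. How high is the barrier at the level of the optimisation, what does the reaction energy come to, and how far do these numbers differ from level to level? Unless the sentence names something else, read every energy as electronic energy at B3LYP-D3(BJ)/def2-SVP in the gas phase and every barrier as measured from the reactant at its lowest located minimum. For the path from `C=C[C@@H](OC(=N)C(F)(F)F)c1cccnc1` to `O=C(NC/C=C/c1cccnc1)C(F)(F)F`, the calculation finds a barrier that comes to 27.3 kcal/mol in electronic energy above the reactant at its lowest located minimum at B3LYP-D3(BJ)/def2-SVP in the gas phase. The two ends of the step are separated by a reaction energy that comes to -23.1 kcal/mol in electronic energy between the reactant and the product, each at its lowest located minimum at B3LYP-D3(BJ)/def2-SVP in the gas phase.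

The first single point keeps the functional of the optimisation and changes the basis set. Here the step shows a barrier that comes to 25.1 kcal/mol in electronic energy above the reactant at its lowest located minimum at B3LYP-D3(BJ)/def2-TZVP//B3LYP-D3(BJ)/def2-SVP in the gas phase. Its two ends stand at a reaction energy that comes to -21.6 kcal/mol in electronic energy between the reactant and the product, each at its lowest located minimum at B3LYP-D3(BJ)/def2-TZVP//B3LYP-D3(BJ)/def2-SVP in the gas phase. Set against B3LYP-D3(BJ)/def2-SVP, B3LYP-D3(BJ)/def2-TZVP//B3LYP-D3(BJ)/def2-SVP lowers the barrier, counted from the reactant at its lowest located minimum, by 2.2 kcal/mol; both barriers are in electronic energy in the gas phase.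

What stands at the saddle point when the functional changes and the basis set stays? One answer comes from a barrier that comes to 29.5 kcal/mol in electronic energy above the reactant at its lowest located minimum at PBE0-D3(BJ)/def2-TZVP//B3LYP-D3(BJ)/def2-SVP in the gas phase, and the step as a whole has a reaction energy that comes to -22.8 kcal/mol in electronic energy between the reactant and the product, each at its lowest located minimum at PBE0-D3(BJ)/def2-TZVP//B3LYP-D3(BJ)/def2-SVP in the gas phase. Set against B3LYP-D3(BJ)/def2-SVP, PBE0-D3(BJ)/def2-TZVP//B3LYP-D3(BJ)/def2-SVP raises the barrier, counted from the reactant at its lowest located minimum, by 2.2 kcal/mol; both barriers are in electronic energy in the gas phase. A further functional with that basis set yields a barrier that comes to 33.1 kcal/mol in electronic energy above the reactant at its lowest located minimum at ωB97M-V/def2-TZVP//B3LYP-D3(BJ)/def2-SVP in the gas phase. For the two ends the calculation yields a reaction energy that comes to -18.6 kcal/mol in electronic energy between the reactant and the product, each at its lowest located minimum at ωB97M-V/def2-TZVP//B3LYP-D3(BJ)/def2-SVP in the gas phase. Set against B3LYP-D3(BJ)/def2-SVP, ωB97M-V/def2-TZVP//B3LYP-D3(BJ)/def2-SVP raises the barrier, counted from the reactant at its lowest located minimum, by 5.8 kcal/mol; both barriers are in electronic energy in the gas phase.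

Two levels with other basis sets remain, and each is taken in the same way, barrier, reaction energy and shift. The first has a barrier that comes to 31.9 kcal/mol in electronic energy above the reactant at its lowest located minimum at ωB97X-D/6-311+G(d,p)//B3LYP-D3(BJ)/def2-SVP in the gas phase. Beside it stands a reaction energy that comes to -21.9 kcal/mol in electronic energy between the reactant and the product, each at its lowest located minimum at ωB97X-D/6-311+G(d,p)//B3LYP-D3(BJ)/def2-SVP in the gas phase. Set against B3LYP-D3(BJ)/def2-SVP, ωB97X-D/6-311+G(d,p)//B3LYP-D3(BJ)/def2-SVP raises the barrier, counted from the reactant at its lowest located minimum, by 4.6 kcal/mol; both barriers are in electronic energy in the gas phase. The second has a barrier that comes to 35.9 kcal/mol in electronic energy above the reactant at its lowest located minimum at M06-2X/6-31G(d)//B3LYP-D3(BJ)/def2-SVP in the gas phase. Beside that stands a reaction energy that comes to -19.1 kcal/mol in electronic energy between the reactant and the product, each at its lowest located minimum at M06-2X/6-31G(d)//B3LYP-D3(BJ)/def2-SVP in the gas phase. Set against B3LYP-D3(BJ)/def2-SVP, M06-2X/6-31G(d)//B3LYP-D3(BJ)/def2-SVP raises the barrier, counted from the reactant at its lowest located minimum, by 8.6 kcal/mol; both barriers are in electronic energy in the gas phase.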